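What happens to the atoms in this step, and what barrier should I allow for on the next step of its kind?

Start with the groups as drawn in `C[Si:9](C)(C)[CH2:8][C:3](c1c(F)c(F)c(F)c(F)c1F)=[O:4]>>C[Si:9](C)(C)[O:4][C:3](c1c(F)c(F)c(F)c(F)c1F)=[CH2:8]`. C8 is a methylene carbon with two hydrogens, and its other two neighbours are the atoms to watch. On one side stands Si9, a silicon atom with three methyl groups: a trimethylsilyl group. On the other side stands C3, the carbon of a ketone, double-bonded to O4. The third neighbour of C3 is a six-membered benzene ring, joined through its one carbon without fluorine; each of the other five ring carbons carries a fluorine atom, and the group is a pentafluorophenyl group.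

The step drawn here, read from left to right, is a 1,3-shift of a silyl group from carbon to oxygen.

As drawn, Si9 and O4 are not bonded in the reactant; they stand three bonds apart along the chain Si9, C8, C3, O4. Now take the changes one at a time. Si9-C8 breaks. Si9-O4 forms, and the silicon keeps its three methyl groups. C8-C3, a single bond on the left, rises to a double bond. C3-O4, a double bond on the left, drops to a single bond. The two hydrogens on C8 stay where they are, and the fluorinated ring keeps its place on C3.

The product is a silyl enol ether, `[CH2:8]=[C:3]([O:4][Si:9](C)(C)C)c1c(F)c(F)c(F)c(F)c1F`: O4 now bears the silicon, and C8 is a methylene end.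

Electronic energies in the gas phase, barriers from the reactant at its lowest located minimum; both levels on geometries from B3LYP-D3(BJ)/def2-SVP.

At B3LYP-D3(BJ)/def2-SVP this step's barrier is 35.4 kcal/mol, at B3LYP-D3(BJ)/def2-TZVP 34.3 kcal/mol: a move by -1.1 kcal/mol.

Eight of ten of the 118 steps of its class computed alike show a move between -2.1 kcal/mol and -1.2 kcal/mol, with a median of -1.6 kcal/mol: this step lies over the upper end of that span.

Add the class's median to a barrier at B3LYP-D3(BJ)/def2-SVP: in eight of ten or more of these steps the sum lay within 0.5 kcal/mol of the barrier at B3LYP-D3(BJ)/def2-TZVP; on a next step of the class allow for as much.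

This step's own sum, 33.8 kcal/mol, misses its barrier at B3LYP-D3(BJ)/def2-TZVP by 0.5 kcal/mol: within the allowance; the allowance is the longer of the span's two sides, so a step beyond the span's nearer end can still lie within the allowance; without the median added the miss is 1.1 kcal/mol; this step is itself among the 118 steps counted.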